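`[H]/[N:6]=[N+:5](/C(C)(N)N)[CH2-:4].[H][H]`

Five atoms make up the ring in which the bonds change at the saddle point: C4, N5 and N6 of one molecule, Ha and Hb of the other. The three heavy atoms belong to `[H]/[N:6]=[N+:5](/C(C)(N)N)[CH2-:4]`, in which N5 carries a formal positive charge, the methylene carbon C4 a formal negative charge, and N6 one hydrogen. N5 also holds a carbon that bears a methyl group and two amino groups; this carbon takes no part in the change. The second molecule is dihydrogen, `[H][H]`. The product `CC(N)(N)[N:5]([NH2:6])[CH3:4]` shows what has to happen. C4-Hb forms at the carbon end of the three-atom chain, and N6-Ha forms at the nitrogen end. Ha-Hb breaks. N5-N6, drawn double in the reactant, drops to a single bond, and both formal charges are gone in the product. The methylene group has become a methyl group, and N6 has become an amino group. All of this takes place in the same step, through one saddle point, whose structure was optimised at B3LYP-D3(BJ)/def2-SVP in the gas phase, as were the minima on both sides of it. How high is the barrier of this addition, and how much does the number move when another level is applied to the same structures? For what comes next, energies are given in electronic energy at B3LYP-D3(BJ)/def2-SVP in the gas phase, unless something else is named, and a barrier is counted from the separated molecules. At the level of the optimisation the calculation gives a 14.9 kcal/mol barrier in electronic energy above the separated molecules at B3LYP-D3(BJ)/def2-SVP in the gas phase. The nearest relative by name comes next, and the calculation gives an 18.3 kcal/mol barrier in electronic energy above the separated molecules at B3LYP/def2-SVP//B3LYP-D3(BJ)/def2-SVP in the gas phase. Set against the starting value, going from B3LYP-D3(BJ)/def2-SVP to B3LYP/def2-SVP//B3LYP-D3(BJ)/def2-SVP, in electronic energy in the gas phase, raises the barrier, counted from the separated molecules, by 3.4 kcal/mol. What does the climb amount to with the two remaining levels? For one of them the calculation gives a 19.9 kcal/mol barrier in electronic energy above the separated molecules at M06-2X/def2-TZVP//B3LYP-D3(BJ)/def2-SVP in the gas phase. According to the calculation, going from B3LYP-D3(BJ)/def2-SVP to M06-2X/def2-TZVP//B3LYP-D3(BJ)/def2-SVP, in electronic energy in the gas phase, raises the barrier, counted from the separated molecules, by 5.0 kcal/mol. For the other the calculation gives a 17.5 kcal/mol barrier in electronic energy above the separated molecules at ωB97M-V/def2-TZVP//B3LYP-D3(BJ)/def2-SVP in the gas phase. In this case the calculation finds that going from B3LYP-D3(BJ)/def2-SVP to ωB97M-V/def2-TZVP//B3LYP-D3(BJ)/def2-SVP, in electronic energy in the gas phase, raises the barrier, counted from the separated molecules, by 2.6 kcal/mol.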